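`Cl[C:8]1=[CH:9][C@H:6]([SiH3:7])[CH:2]=[CH:3]1`

On the ring drawn here a silyl group sits on C6 and a chlorine on C8: `Cl[C:8]1=[CH:9][C@H:6]([SiH3:7])[CH:2]=[CH:3]1>>Cl[C:8]1=[CH:3][C@@H:2]([SiH3:7])[CH:6]=[CH:9]1`. C6 is the one saturated ring carbon on the left, with C9 and C2 as its neighbours, and C2 bears a hydrogen. The chlorine-bearing C8 is bonded to C9 and C3. On the right Si7 stands on C2, so Si7-C6 breaks and Si7-C2 forms. C6-C9 rises to a double bond and C3-C8 rises to a double bond, while C2-C3 drops to a single bond and C8-C9 drops to a single bond. The ring has five carbon atoms. The step drawn here, read from left to right, is a [1,5]-sigmatropic shift of a silyl group around a cyclopentadiene ring.

What would one expect from these structures alone? The forecaster pictured silicon bridging C2 and C6 in a single event. It reasoned that long, polarisable bonds from silicon to carbon would make that bridge comfortable. The forecaster judged that the barrier should reflect this ease. It argued that the chlorine would leave reactant and product as mirror images of one compound. The two ends should then be equal in energy. The transition state would therefore lie midway, with silicon equidistant from C2 and C6. The forecaster concluded that the breaking and forming bonds should change together, and that no intermediate or second stage would appear.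

A sceptic wants the terms fixed before any figure: what follows is electronic energy at B3LYP-D3(BJ)/def2-SVP in the gas phase wherever nothing else is named, with each barrier counted from the minimum at the reactant end of the path. For the bonds, the bond orders are of Wiberg's kind, in the IAO basis.

Where does Si7 stand relative to C2 and C6 at the start of the stretch? 2% into the stretch of the path in which the bonds change, the electronic energy at B3LYP-D3(BJ)/def2-SVP in the gas phase stands at 2.5 kcal/mol above the minimum at the reactant end of the path; Si7-C2 is 2.57 Å long (bond order 0.07), Si7-C6 is 1.94 Å long (0.77). Where does the saddle point sit on that stretch? The transition state comes at 50% of the stretch of the path in which the bonds change. And is Si7 really shared between C2 and C6 there? 50% into the stretch of the path in which the bonds change, the electronic energy at B3LYP-D3(BJ)/def2-SVP in the gas phase stands at 14.5 kcal/mol above the minimum at the reactant end of the path; Si7-C2 is 2.16 Å long (bond order 0.43), Si7-C6 is 2.16 Å long (0.43).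

How high is that saddle? The climb comes out as a 14.5 kcal/mol barrier in electronic energy above the minimum at the reactant end of the path at B3LYP-D3(BJ)/def2-SVP in the gas phase. Beside it stands a 13.1 kcal/mol barrier in electronic energy above the minimum at the reactant end of the path at ωB97M-V/def2-TZVP//B3LYP-D3(BJ)/def2-SVP in the gas phase. On the height itself, the blind forecast of 13.0 kcal/mol for the barrier in electronic energy above the minimum at the reactant end of the path at B3LYP-D3(BJ)/def2-SVP in the gas phase came out 1.5 kcal/mol too low, which counts as a hit. As to the place of the saddle, the blind forecast that the transition state would be central holds: judged by how far the bond changes have come, the transition state is central. The forecast that the path would run in one stage holds: the path has a single stage.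

What of the timing at Si7? Si7-C2 reaches half of its change at 50% of the stretch of the path in which the bonds change; Si7-C6 reaches half of its change at 50% of that stretch. The blind forecast that the two bonds would change together along the path is left without a verdict here.

Past the saddle, what remains of Si7-C6? 98% into the stretch of the path in which the bonds change, the electronic energy at B3LYP-D3(BJ)/def2-SVP in the gas phase stands at 2.6 kcal/mol above the minimum at the reactant end of the path; Si7-C2 is 1.94 Å long (bond order 0.77), Si7-C6 is 2.57 Å long (0.07). At 98% of that stretch the path is not yet at its end: the energy there lies 2.6 kcal/mol above the minimum at the product end of the path. The calculation gives a 0.0 kcal/mol reaction energy in electronic energy between the minima at the two ends of the path at B3LYP-D3(BJ)/def2-SVP in the gas phase.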